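Reading off the drawing: `C/[CH:1]=[N+:3](/C)[O-:7].CC(C)OC[C:9]#[CH:5]>>CC(C)OC[C:9]1=[CH:5][O:7][N:3](C)[C@H:1]1C`. C1 carries a methyl group and one hydrogen and is double-bonded to N3. N3 carries the formal positive charge, a second methyl group and O7, which bears the formal negative charge. In the other partner C5 is the terminal alkyne carbon, still with its hydrogen. C9 holds a methylene group, and an ether oxygen links that methylene to an isopropyl group. The drawing needs two new bonds, C1-C9 and O7-C5, which close a five-membered ring. C1-N3 drops to a single bond, and C5-C9 drops from a triple to a double bond.

The step drawn here, read from left to right, is a 1,3-dipolar cycloaddition of a nitrone to an alkyne.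

The forecaster reasoned that the methyl groups slightly raise the frontier orbital energies of the nitrone. It reasoned that the ether side chain neither activates the triple bond nor conjugates with it. The forecaster argued that alkynes are a bit less reactive than comparably substituted alkenes. It expected a barrier somewhat above that of an activated alkene. The forecaster reasoned that two sigma bonds replace two pi bonds. It expected a clearly downhill reaction, tempered by the weak nitrogen-oxygen bond that stays in the ring.

For the energies: unless something else is named, an energy here is an electronic energy at ωB97M-V/def2-TZVP on geometries from B3LYP-D3(BJ)/def2-SVP in the gas phase and a barrier is counted from the separated molecules. The saddle point sits at a barrier of 12.8 kcal/mol at ωB97M-V/def2-TZVP//B3LYP-D3(BJ)/def2-SVP in the gas phase, in electronic energy, above the separated molecules. The blind forecast of 17.0 kcal/mol for the barrier in electronic energy above the separated molecules at ωB97M-V/def2-TZVP//B3LYP-D3(BJ)/def2-SVP in the gas phase proved 4.2 kcal/mol too high.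

Now move the zero to the reactant end of the path, where the same saddle point carries a barrier of 19.1 kcal/mol at ωB97M-V/def2-TZVP//B3LYP-D3(BJ)/def2-SVP in the gas phase, in electronic energy, above the complex of the two partners. Counted from the complex of the two partners the barrier in electronic energy at B3LYP-D3(BJ)/def2-SVP in the gas phase is 8.3 kcal/mol higher than counted from the separated molecules. One caution: in a basis of this size each partner borrows the other's basis functions once the two are close, which lowers the complex and the transition state by a few kcal/mol against the separated molecules (basis-set superposition).

Next comes the level of theory, with the structures held fixed. Level after level on the same structures (the saddle point and the minima on both sides, from B3LYP-D3(BJ)/def2-SVP), the barrier in electronic energy above the separated molecules in the gas phase reads 7.3 kcal/mol at B3LYP-D3(BJ)/def2-SVP, 8.7 kcal/mol at M06-2X/6-31G(d), 14.0 kcal/mol at M06-2X/def2-TZVP, 14.9 kcal/mol at ωB97X-D/def2-TZVP and 12.8 kcal/mol at ωB97M-V/def2-TZVP. Shift by shift, going from B3LYP-D3(BJ)/def2-SVP to M06-2X/6-31G(d)//B3LYP-D3(BJ)/def2-SVP, in electronic energy in the gas phase, raises the barrier, counted from the separated molecules, by 1.4 kcal/mol. Likewise, going from B3LYP-D3(BJ)/def2-SVP to M06-2X/def2-TZVP//B3LYP-D3(BJ)/def2-SVP, in electronic energy in the gas phase, raises the barrier, counted from the separated molecules, by 6.7 kcal/mol, and going from B3LYP-D3(BJ)/def2-SVP to ωB97X-D/def2-TZVP//B3LYP-D3(BJ)/def2-SVP, in electronic energy in the gas phase, raises the barrier, counted from the separated molecules, by 7.6 kcal/mol.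

Solvent shifts come last. For the first medium, going from the gas phase to a conductor-like polarizable continuum model of toluene at B3LYP-D3(BJ)/def2-SVP, in electronic energy, raises the barrier, counted from the separated molecules, by 2.3 kcal/mol, and going from the gas phase to the SMD (solvation model based on density) continuum model of toluene at B3LYP-D3(BJ)/def2-SVP, in electronic energy, raises the barrier, counted from the separated molecules, by 2.8 kcal/mol. For the second, going from the gas phase to a conductor-like polarizable continuum model of acetonitrile at B3LYP-D3(BJ)/def2-SVP, in electronic energy, raises the barrier, counted from the separated molecules, by 4.2 kcal/mol, and going from the gas phase to the SMD (solvation model based on density) continuum model of acetonitrile at B3LYP-D3(BJ)/def2-SVP, in electronic energy, raises the barrier, counted from the separated molecules, by 4.0 kcal/mol.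

Now where the step leads. The path closes with a reaction energy of -43.7 kcal/mol at ωB97M-V/def2-TZVP//B3LYP-D3(BJ)/def2-SVP in the gas phase, in electronic energy, between the minima at the two ends of the path. The geometry's own level gives a reaction energy of -42.0 kcal/mol at B3LYP-D3(BJ)/def2-SVP in the gas phase, in electronic energy, between the minima at the two ends of the path. The two sides show a reaction energy of -50.0 kcal/mol at ωB97M-V/def2-TZVP//B3LYP-D3(BJ)/def2-SVP in the gas phase, in electronic energy, between the separate, relaxed molecules of the two sides. The blind forecast of -32.0 kcal/mol for the reaction energy in electronic energy between the separate, relaxed molecules of the two sides at ωB97M-V/def2-TZVP//B3LYP-D3(BJ)/def2-SVP in the gas phase proved 18.0 kcal/mol too high.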